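The 2-chlorophenyl member: `C[CH:3](C)[S:1][S@@:4](c1ccccc1Cl)=[O:5]>>C[C:3](C)=[S:1].Clc1ccccc1[S:4][OH:5]`. The (methoxycarbonyl)methyl member: `COC(=O)C[S@:4](=[O:5])[S:1][CH:3](C)C>>COC(=O)C[S:4][OH:5].C[C:3](C)=[S:1]`. Read from left to right, both reactions drawn here are of one class: each is a syn elimination of a thiosulfinate over five centres, giving a thiocarbonyl compound and a sulfenic acid.

Same in both reactions: an isopropyl group sits on S1, and S1 is bonded to S4, which carries a doubly bonded O5. C3 is the isopropyl carbon bonded to S1, and it also holds H3 and two methyl groups. The bond changes are identical too. H3 moves from C3 to O5, so H3-O5 forms and H3-C3 breaks, while S1-S4 breaks as well. C3-S1 rises to a double bond and S4-O5 drops to a single bond. At the transition state, H3, C3, S1, S4 and O5 make up a ring of five atoms.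

The one changed group is the one on S4. In the 2-chlorophenyl member, S4 is bonded to a benzene ring carbon, with the chlorine on the neighbouring ring carbon. In the (methoxycarbonyl)methyl member, S4 is bonded to a methylene carbon that carries the methyl ester. Either way, the group stands directly on a reacting atom, and none of its own bonds is on the list of changes.

Products: a thiocarbonyl compound holding C3 and S1, the same for both members, and a sulfenic acid that holds S4, O5 and H3 and keeps the varied group.

Two barriers that lie 1.0 kcal/mol or less apart count as too close to call; each structure is the one optimised at B3LYP-D3(BJ)/def2-SVP, whatever the level of its energy; a barrier means, for both members, the height above the reactant at its lowest located minimum; the numbers compared are electronic energies in the gas phase. For the 2-chlorophenyl member the barrier at M06-2X/def2-TZVP is 26.3 kcal/mol, for the (methoxycarbonyl)methyl member it is 27.6 kcal/mol; the gap is 1.3 kcal/mol, and the lower barrier is the 2-chlorophenyl member's. At ωB97M-V/def2-TZVP the calculation gives 28.3 kcal/mol for the 2-chlorophenyl member and 29.2 kcal/mol for the (methoxycarbonyl)methyl member; the gap, 0.9 kcal/mol, is too close to call. The 2-chlorophenyl member's barrier moves by +2.0 kcal/mol from M06-2X/def2-TZVP to ωB97M-V/def2-TZVP, the (methoxycarbonyl)methyl member's by +1.6 kcal/mol; the (methoxycarbonyl)methyl member's barrier less the 2-chlorophenyl member's makes a gap of +1.3 kcal/mol before the change and of +0.9 kcal/mol after, a move of 0.4 kcal/mol. Among 87 counted pairs that 71 reactions of the class form, a gap moves by 0.1 kcal/mol in the median where a barrier moves by 2.1 kcal/mol (sizes alone), and by 0.3 kcal/mol or less in eight pairs of ten; 49 of the pairs have a gap that is called at M06-2X/def2-TZVP: at ωB97M-V/def2-TZVP the order is kept in 47 of these, turned round in none and too close to call in 2; this pair is one of those counted. Should a further pair of this class come up, the gap at M06-2X/def2-TZVP carries over to ωB97M-V/def2-TZVP as it is, within 0.3 kcal/mol in eight cases of ten; the barriers themselves move at least twice as far: 2.1 kcal/mol in the median against 0.1 kcal/mol; the 0.3 kcal/mol comes from the spread of the gaps' moves and says nothing of the error of either level. Worked on this pair: a move of 0.4 kcal/mol, beyond the allowance of 0.3 kcal/mol; the 2-chlorophenyl member has the lower barrier at M06-2X/def2-TZVP; at ωB97M-V/def2-TZVP the two are too close to call.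

How often such an estimate holds was counted on some computed cases of the class; for further cases it may hold less often.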